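Look at this reaction with me: `N1(C)CCC(CC1)=NO[C@H](C)[C:5]#[CH:9].C1CC([N:4]=[N+:7]=[N-:2])CCC1>>[c:5]1([n:2][n:7][n:4](C2CCCCC2)[cH:9]1)[C@H](ON=C1CCN(C)CC1)C`. The forecaster thought that neither partner was strongly activated. The forecaster was shown the drawings, the bonds that change, the method and what was asked, and no number.

Now read the drawing for yourself. On the left you have the substrate, a terminal alkyne: C9 carries a hydrogen, and C5 carries a secondary carbon that holds a methyl group and the oxygen of the oxime ether. Beside it stands the cyclohexyl azide, where N4 carries the ring and N2 is the terminal nitrogen. Which bonds must form? C9-N4 and C5-N2. The product holds a five-membered ring with three nitrogens in it. Read left to right, the step is a cycloaddition of an azide to a terminal alkyne that gives the 1,4-triazole.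

What did the forecaster make of the substituents? It thought the cyclohexyl group was a simple alkyl donor. It expected the oxime ether oxygen to be mildly electron-withdrawing through the bonds. That pull should lower the barrier only slightly. Where would the main price be paid? The forecaster expected the main cost to be bending the azide and the alkyne away from linearity. That distortion should be only partly repaid by orbital interaction. The forecaster judged that dispersion contact between the large fragments would pull the barrier down a little.

And the two forming bonds? The forecaster reasoned that a C9 with only a hydrogen could approach N4 more closely despite the cyclohexyl group. It thought the substituent at C5 would hold that carbon back somewhat. The forecaster concluded that C9-N4 would be the shorter of the two and that C5-N2 would be the longer.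

Time to open the calculation. The measure is gas-phase electronic energy, from the separate molecules. The neural network potential OrbMol v2 yielded both geometries and energies. The potential stands in for ωB97M-V with def2-TZVPD. A small network taught on similar steps at the potential's target DFT level corrected geometries and energies alike.

How high is the climb? The computation returns an activation barrier of 18.5 kcal/mol. The blind guess of 19.0 kcal/mol for the barrier turned out 0.5 kcal/mol too high. And if you set the two sides against each other? You get a -76.2 kcal/mol reaction energy between the isolated, relaxed molecules of the two sides. The path was traced from one starting conformer.

Now look at the new bonds in the product, for scale: you have a C9-N4 distance of 1.35 Å at the path's product end and C5-N2 measuring 1.36 Å at the product end.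

Next, the saddle point. GFN2-xTB provided charges and Wiberg bond orders. The carbon-carbon bond of the alkyne shows a C9-C5 bond order of 2.58 in the transition state, and the azide shows an N4-N7 bond order of 1.45 and an N7-N2 bond order of 2.09. The forming bonds show a C9-N4 bond order of 0.27 and a C5-N2 bond order of 0.27.

Now the distances. You find a C9-N4 length of 2.13 Å at the saddle. The forecast of 2.12 Å for C9-N4 turned out 0.01 Å too short. The partner bond comes out with a C5-N2 separation of 2.15 Å at the transition state. The forecast of 2.24 Å for C5-N2 lay 0.09 Å too long.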